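`[CH:4]#[N+:1][CH2-:7].COC(=O)c1ccc([C:8]#[CH:5])cc1>>COC(=O)c1ccc([C:8]2=[CH:5][CH:4]=[N:1][CH2:7]2)cc1`

`[CH:4]#[N+:1][CH2-:7].COC(OC)[C:8]#[CH:5]>>COC(OC)[C:8]1=[CH:5][CH:4]=[N:1][CH2:7]1`

The two reactions drawn here belong to one class: read from left to right, each is a 1,3-dipolar cycloaddition of a nitrile ylide to an alkyne.

What stays the same in both reactions is the nitrile ylide, a chain of three heavy atoms in which C4, bearing one hydrogen, is triple-bonded to N1, and N1 is joined by a single bond to the methylene carbon C7. As drawn, N1 carries a formal positive charge and C7 a formal negative one. The alkyne is terminal in both members: C5 bears a hydrogen, and C5-C8 is the triple bond. Two bonds form, C4-C5 and C7-C8, and none breaks. C5-C8 is drawn as a double bond in the product, and the carbon-nitrogen triple bond of the ylide is likewise drawn as a double bond there. The new ring runs C8, C5, C4, N1, C7 and back to C8. Each product therefore contains a five-membered ring with one nitrogen atom, two ring double bonds and one methylene carbon.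

The one group that is changed sits on C8, an atom that takes a new bond. In the 4-(methoxycarbonyl)phenyl member it is a benzene ring attached directly to C8, carrying a methyl ester at the para position. In the dimethoxymethyl member it is a single carbon attached to C8, bearing one hydrogen and two methoxy groups. In each product the group remains on C8.

The energies at both levels rest on the geometries optimised at B3LYP-D3(BJ)/def2-SVP; electronic energy and the gas phase hold for every barrier here; both members' barriers are counted from the separated molecules; a gap is called only where it is larger than 1.0 kcal/mol.

At M06-2X/def2-TZVP, the 4-(methoxycarbonyl)phenyl member has a barrier of 7.9 kcal/mol and the dimethoxymethyl member one of 6.6 kcal/mol: the two lie 1.3 kcal/mol apart, and the dimethoxymethyl member has the lower barrier.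

At ωB97M-V/def2-TZVP one finds a barrier of 8.0 kcal/mol for the 4-(methoxycarbonyl)phenyl member and of 6.3 kcal/mol for the dimethoxymethyl member: the two lie 1.7 kcal/mol apart, and the dimethoxymethyl member has the lower barrier.

Going from M06-2X/def2-TZVP to ωB97M-V/def2-TZVP, the barrier of the 4-(methoxycarbonyl)phenyl member moves by +0.1 kcal/mol, that of the dimethoxymethyl member by -0.3 kcal/mol; taken as the dimethoxymethyl member's barrier less the 4-(methoxycarbonyl)phenyl member's, the gap is -1.3 kcal/mol at M06-2X/def2-TZVP and -1.7 kcal/mol at ωB97M-V/def2-TZVP, a move of 0.4 kcal/mol.

Taking the counted pairs of the class together, 173 pairs of 185 reactions, the same change of level moves a barrier by 0.4 kcal/mol in the median and a pair's gap by 0.2 kcal/mol, sizes without sign; eight of ten gaps move by 0.3 kcal/mol or less; the order that is called at M06-2X/def2-TZVP, in 101 pairs, stands at ωB97M-V/def2-TZVP in 97, is turned round in none and is too close to call in 4; this pair is among those counted.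

For a further pair of this class, the gap at ωB97M-V/def2-TZVP is estimated as the gap at M06-2X/def2-TZVP, plus or minus 0.3 kcal/mol in eight cases of ten; a barrier by itself moves by 0.4 kcal/mol in the median, at least twice as far as a gap (0.2 kcal/mol); these numbers leave aside how near either level comes to the truth.

With 0.4 kcal/mol, the move of this pair's gap lies beyond the 0.3 kcal/mol that eight of ten keep; the dimethoxymethyl member has the lower barrier at M06-2X/def2-TZVP and at ωB97M-V/def2-TZVP alike: the order holds.

How often such an estimate holds was counted on some computed cases of the class; for further cases it may hold less often.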